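Let us put on the board what the forecaster has in hand: the structures, the bonds that change, the level and the medium. It has no energy, no length and no bond order from the calculation. We start where it starts, with the drawing: `N#CC[N:4]1[C:3](=[O:9])[C:10](=[O:5])[CH:2]=[C:8]1c1ccccc1>>N#CC/[N:4]=[C:8](\c1ccccc1)[CH:2]=[C:10]=[O:5].[C-:3]#[O+:9]`.

As drawn, from left to right, this step is a loss of carbon monoxide from a pyrrole-2,3-dione to an imidoylketene.

We read the left side slowly. The reactant is a five-membered ring with two carbonyl groups on neighbouring ring atoms. Going round the ring we meet N4, C3, C10, C2 and C8, and then N4 again. C3 carries O9 and C10 carries O5. N4 bears the cyanomethyl group, C8 bears the phenyl group, and C2 carries one hydrogen. On the right side, C3 has left with O9 as carbon monoxide. N4-C3 and C3-C10 break. What stays is an open chain that runs from N4 through C8 and C2 to C10 and on to O5. N4-C8 rises to a double bond, C2-C8 drops to a single bond, C10-C2 rises to a double bond, and C3-O9 rises to a triple bond.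

What would somebody make of this with no numbers at hand? The forecaster reasoned that carbon monoxide would be a very stable product. It reasoned that the open chain would gain conjugation with the phenyl group on C8. The forecaster expected the cyanomethyl group on N4 to weaken the amide character of N4-C3. That should lower the cost of breaking this bond. A single step from a conjugated ring would still give up substantial bonding, and the forecaster judged the barrier from that balance. The forecaster reasoned that C3-C10 would be weak since both of its carbons should be electron-poor. It expected this bond to be the more advanced of the two at the transition state. N4-C3 should keep partial amide character and stretch less. The forecaster concluded that the transition state would be balanced and central overall.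

Now to the calculation. How high does the step climb? The level is B3LYP-D3(BJ)/def2-SVP in the gas phase and the energies are given in electronic energy, unless something else is named; a barrier is counted from the minimum at the reactant end of the path. For the whole step we write down a reaction energy in electronic energy between the minima at the two ends of the path at B3LYP-D3(BJ)/def2-SVP in the gas phase that comes to 34.9 kcal/mol. To reach the saddle point the molecule faces a barrier in electronic energy above the minimum at the reactant end of the path at B3LYP-D3(BJ)/def2-SVP in the gas phase that comes to 43.4 kcal/mol. The blind forecast of 32.0 kcal/mol for the barrier in electronic energy above the minimum at the reactant end of the path at B3LYP-D3(BJ)/def2-SVP in the gas phase was 11.4 kcal/mol too low.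

What does the molecule look like up there? The path runs in one stage. We take N4-C3 and begin in the ring, which has N4-C3 at 1.40 Å at the reactant end of the path. The optimised saddle point has N4-C3 at 2.07 Å at the transition state. The forecast of 1.65 Å for N4-C3 was 0.42 Å too short.

Now the bond between the two carbonyl carbons. The reactant has C3-C10 at 1.57 Å at the reactant end of the path. The saddle point has C3-C10 at 2.25 Å at the transition state. The forecast of 2.10 Å for C3-C10 was 0.15 Å too short, which counts as a hit.

Lengths are one measure, and we want a second one beside them. By bond order is meant the Wiberg bond order in the IAO basis, by charge the IAO charge. The bond order of C3-C10 at the transition state, 0.25, is smaller than that of N4-C3, 0.33. Along the chain the calculation reports N4-C8 with a bond order of 1.62 at the transition state, C10-C2 with a bond order of 1.48 and C2-C8 with a bond order of 1.18. The two carbon-oxygen bonds appear as C3-O9 with a bond order of 2.32 and C10-O5 with a bond order of 2.01.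

How far have the two breaking bonds come? N4-C3 stands at 72% of its change in bond order, and C3-C10 stands at 71% of its change in bond order. The two breaking bonds have made 71% of their change in bond order on average, and the step has a synchronicity of 0.99 at the transition state. The blind forecast that the transition state would be central does not hold: the saddle point is late. This step's reaction energy is better taken from ωB97M-V/def2-TZVP, which on the same geometries gives +25.4 kcal/mol.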